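Let us start with what the drawing shows. The reactant is `O=C[C@@H:5]([O:6][CH:1]=[CH2:8])[CH:2]=[CH2:9]`. C5 carries three things: a formyl group, the ether oxygen O6, and the vinyl group made of C2 and C9. O6 in turn bears a second vinyl group, C1 and C8. So the chain runs C8, C1, O6, C5, C2, C9, with a methylene end at either terminus, and the formyl group hangs on C5 as a spectator.

Now the product, `O=C/[CH:5]=[CH:2]/[CH2:9][CH2:8][CH:1]=[O:6]`. C8-C9 forms between the two methylene ends. O6-C5 breaks. C1-O6 rises to a double bond, which gives a new aldehyde, and C5-C2 rises to a double bond next to the old formyl group. C8-C1 drops to a single bond, and C2-C9 drops to a single bond as well. All of this is written as one step, and at the saddle point the reacting atoms form a ring of six atoms, in a chair shape, with the formyl group on C5 s-cis to the forming C5-C2 double bond.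

The saddle point and the minima on both sides were optimised at B3LYP-D3(BJ)/def2-SVP; every other level we look at is a single point on those structures. What do we want to know? How high is the barrier at the geometry's own level, and what does each other level give for it? Before any energy goes on the board, our convention: energies are given in electronic energy at B3LYP-D3(BJ)/def2-SVP in the gas phase, unless something else is named, and a barrier is counted from the reactant at its lowest located minimum.

For the climb at the geometry's own level we write a barrier in electronic energy above the reactant at its lowest located minimum at B3LYP-D3(BJ)/def2-SVP in the gas phase that comes to 24.5 kcal/mol. Beside it, for the whole step, stands a -25.1 kcal/mol reaction energy in electronic energy between the separate, relaxed molecules of the two sides at B3LYP-D3(BJ)/def2-SVP in the gas phase.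

We take the related names next. One single point yields a barrier in electronic energy above the reactant at its lowest located minimum at B3LYP/6-31G(d)//B3LYP-D3(BJ)/def2-SVP in the gas phase that comes to 24.6 kcal/mol. Against our starting level, going from B3LYP-D3(BJ)/def2-SVP to B3LYP/6-31G(d)//B3LYP-D3(BJ)/def2-SVP, in electronic energy in the gas phase, moves the barrier, counted from the reactant at its lowest located minimum, by 0.2 kcal/mol, which counts as about the same.

Then the other basis set under the same name, where we find a barrier in electronic energy above the reactant at its lowest located minimum at B3LYP-D3(BJ)/def2-TZVP//B3LYP-D3(BJ)/def2-SVP in the gas phase that comes to 23.6 kcal/mol. Here going from B3LYP-D3(BJ)/def2-SVP to B3LYP-D3(BJ)/def2-TZVP//B3LYP-D3(BJ)/def2-SVP, in electronic energy in the gas phase, moves the barrier, counted from the reactant at its lowest located minimum, by 0.9 kcal/mol, which counts as about the same.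

What remains is the level with a different name in front. The computed value is a barrier in electronic energy above the reactant at its lowest located minimum at PBE0-D3(BJ)/def2-SVP//B3LYP-D3(BJ)/def2-SVP in the gas phase that comes to 27.7 kcal/mol. For the whole step it comes with a -26.5 kcal/mol reaction energy in electronic energy between the separate, relaxed molecules of the two sides at PBE0-D3(BJ)/def2-SVP//B3LYP-D3(BJ)/def2-SVP in the gas phase. As for the shift, going from B3LYP-D3(BJ)/def2-SVP to PBE0-D3(BJ)/def2-SVP//B3LYP-D3(BJ)/def2-SVP, in electronic energy in the gas phase, raises the barrier, counted from the reactant at its lowest located minimum, by 3.2 kcal/mol.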